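Bonds to make in `COC(=O)[N:5]=[N+:3]=[N-:2].c1cncc(C[C:6]#[CH:7])c1>>COC(=O)[n:5]1[n:3][n:2][cH:7][c:6]1Cc1cccnc1`: N5-C6 and N2-C7, two new bonds, and nothing breaks as drawn. N5 is the azide nitrogen that carries the methoxycarbonyl group, and N2 is the far end of the azide chain, joined to N5 through N3. C6 is the inner alkyne carbon, carrying the methylene link to the pyridine ring; C7 is the terminal carbon with its hydrogen. Close both new bonds and the atoms N5, N3, N2, C7 and C6 make one five-membered ring in the product.

The step drawn here, read from left to right, is a 1,3-dipolar cycloaddition of an azide to an alkyne.

The saddle point of this step and the minima on both sides were optimised at B3LYP-D3(BJ)/def2-SVP, and that one set of structures serves for everything below. The other two levels, M06-2X/6-311+G(d,p) and PBE0-D3(BJ)/def2-TZVP, are single points on those structures. Open questions for these notes: How high is the barrier at the geometry's own level? What does each single-point level do to that figure? And what is the reaction energy at each of the three?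

Convention from here on: energies are given in electronic energy at B3LYP-D3(BJ)/def2-SVP in the gas phase and a barrier is counted from the separated molecules, unless something else is named.

Shifts come next, one level at a time. Take the first single-point level: with B3LYP-D3(BJ)/def2-SVP as the reference, M06-2X/6-311+G(d,p)//B3LYP-D3(BJ)/def2-SVP gives a barrier, counted from the separated molecules, that is 8.0 kcal/mol higher, in electronic energy in the gas phase. Then the second: with B3LYP-D3(BJ)/def2-SVP as the reference, PBE0-D3(BJ)/def2-TZVP//B3LYP-D3(BJ)/def2-SVP gives a barrier, counted from the separated molecules, that is 4.6 kcal/mol higher, in electronic energy in the gas phase.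

Now the barriers themselves, in that same order. The reference stands at a 10.6 kcal/mol barrier in electronic energy above the separated molecules at B3LYP-D3(BJ)/def2-SVP in the gas phase. The first single-point set has an 18.6 kcal/mol barrier in electronic energy above the separated molecules at M06-2X/6-311+G(d,p)//B3LYP-D3(BJ)/def2-SVP in the gas phase. The second has a 15.2 kcal/mol barrier in electronic energy above the separated molecules at PBE0-D3(BJ)/def2-TZVP//B3LYP-D3(BJ)/def2-SVP in the gas phase.

Now the other end of the path, the product against the two reactants. The reference level has a reaction energy of -70.0 kcal/mol in electronic energy between the separate, relaxed molecules of the two sides at B3LYP-D3(BJ)/def2-SVP in the gas phase. The next entry is a reaction energy of -67.7 kcal/mol in electronic energy between the separate, relaxed molecules of the two sides at M06-2X/6-311+G(d,p)//B3LYP-D3(BJ)/def2-SVP in the gas phase. The last entry is a reaction energy of -71.4 kcal/mol in electronic energy between the separate, relaxed molecules of the two sides at PBE0-D3(BJ)/def2-TZVP//B3LYP-D3(BJ)/def2-SVP in the gas phase.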